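Which bonds have to be made and broken in `C[CH:3]=[N+:4]=[N-:8].C[C:7](C(=O)C(F)(F)F)=[CH2:1]>>C[C@@H:3]1[N:4]=[N:8][CH2:1][C@:7]1(C)C(=O)C(F)(F)F`? Two bonds form, C3-C7 and N8-C1. C3-N4 drops to a single bond, and so does C7-C1. The drawing shows no bond that breaks outright.

As drawn, from left to right, this step is a 1,3-dipolar cycloaddition of a diazo compound to an alkene.

What do the two partners bring to it? In the diazo compound, C3 carries a methyl group and one hydrogen, and N8 is the terminal nitrogen. In the alkene, C1 is a methylene end, while C7 carries a methyl group and a carbonyl group that bears a trifluoromethyl group. Joining C3 to C7 and N8 to C1 closes a ring of five atoms in the product: C3, N4, N8, C1 and C7. The nitrogen pair stays in that ring, drawn with a double bond, and C7 keeps its methyl and carbonyl groups.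

Where does the geometry come from? The saddle point and the minima on both sides were optimised at B3LYP-D3(BJ)/def2-SVP. At the saddle point the reacting atoms form a ring of five atoms. The carbonyl group on C7 is s-trans, with its oxygen on the side of its bond to C7 away from the double bond C7-C1. Two further levels, B3LYP-D3(BJ)/def2-TZVP and ωB97X-D/def2-TZVP, are single points on those geometries.

How high is the barrier to this saddle point, and how much does that number differ from level to level? What follows is electronic energy at B3LYP-D3(BJ)/def2-SVP in the gas phase, with each barrier counted from the separated molecules, wherever nothing else is named.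

What does going to B3LYP-D3(BJ)/def2-TZVP do to the barrier? From B3LYP-D3(BJ)/def2-SVP to B3LYP-D3(BJ)/def2-TZVP//B3LYP-D3(BJ)/def2-SVP the barrier, counted from the separated molecules, rises by 3.8 kcal/mol; both barriers are in electronic energy in the gas phase.

And going to ωB97X-D/def2-TZVP? From B3LYP-D3(BJ)/def2-SVP to ωB97X-D/def2-TZVP//B3LYP-D3(BJ)/def2-SVP the barrier, counted from the separated molecules, rises by 6.8 kcal/mol; both barriers are in electronic energy in the gas phase.

What, then, are the barriers themselves? Level after level on the same structures (the saddle point and the minima on both sides, from B3LYP-D3(BJ)/def2-SVP), the barrier in electronic energy above the separated molecules in the gas phase reads 4.8 kcal/mol at B3LYP-D3(BJ)/def2-SVP, 8.6 kcal/mol at B3LYP-D3(BJ)/def2-TZVP and 11.6 kcal/mol at ωB97X-D/def2-TZVP.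

What separates the two sides of the reaction once the ring is closed? The calculation arrives at a reaction energy of -31.8 kcal/mol in electronic energy between the separate, relaxed molecules of the two sides at B3LYP-D3(BJ)/def2-SVP in the gas phase. Next comes a reaction energy of -26.1 kcal/mol in electronic energy between the separate, relaxed molecules of the two sides at B3LYP-D3(BJ)/def2-TZVP//B3LYP-D3(BJ)/def2-SVP in the gas phase. The third entry is a reaction energy of -34.4 kcal/mol in electronic energy between the separate, relaxed molecules of the two sides at ωB97X-D/def2-TZVP//B3LYP-D3(BJ)/def2-SVP in the gas phase.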